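The reactant `CC(=O)N1C[CH:7]([CH:6]=[O:8])C1` is a four-membered ring made of one nitrogen and three carbons. The nitrogen bears an acetyl group. The ring carbon opposite the nitrogen is C7, and it carries a formyl group: the carbon C6, its hydrogen H6 and its oxygen O8. The neighbours of C7 within the ring are two methylene groups.

Which bonds must change? The products are `[C-:6]#[O+:8]` and `CC(=O)N1C[CH2:7]C1`. C7-C6 breaks and C6-H6 breaks, while C7-H6 forms. In the labelled form the step is `CC(=O)N1C[CH:7]([CH:6]=[O:8])C1>>[O+:8]#[C-:6].CC(=O)N1C[CH2:7]C1`. At the transition state the reacting atoms C7, C6 and H6 make a ring of three atoms.

What would one expect from the structures alone? The forecaster reasoned that an ordinary single bond between two carbons has to be given up while the hydrogen crosses a tight arrangement of three centres, so the climb should be costly. The forecaster thought that the acetyl group on the nitrogen was too remote to matter at the reacting centre. It reasoned that the bond between the two carbons would stretch while the hydrogen stayed on the formyl carbon, and that the hydrogen would bridge toward the ring carbon only near the top. The forecaster expected a late transition state, since the gain from the strengthened bond to oxygen should arrive only once the carbon fragment had largely departed. The forecaster pictured one saddle and expected no intermediate on the way.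

Some conventions come next. For the energies, barriers are counted from the minimum at the reactant end of the path; unless something else is named they are given in electronic energy, in the gas phase, at B3LYP-D3(BJ)/def2-SVP. For the bonds, the bond orders are of Wiberg's kind, in the IAO basis and the charges are IAO charges.

Where do the three atoms stand on the climb? The thing to look at is the distance between H6 and C7 beside the length of the bond from C7 to the formyl carbon: at 24% of the stretch of the path in which the bonds change the electronic energy at B3LYP-D3(BJ)/def2-SVP in the gas phase is 65.8 kcal/mol above the minimum at the reactant end of the path, with C7-H6 at 2.12 Å (bond order 0.00), C6-H6 at 1.09 Å (0.91), C7-C6 at 2.05 Å (0.73).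

How high is the top? The path culminates in an 83.6 kcal/mol barrier in electronic energy above the minimum at the reactant end of the path at B3LYP-D3(BJ)/def2-SVP in the gas phase. A single-point energy on the same geometry yields an 86.1 kcal/mol barrier in electronic energy above the minimum at the reactant end of the path at ωB97M-V/def2-TZVP//B3LYP-D3(BJ)/def2-SVP in the gas phase. As to the height, the blind forecast of 80.0 kcal/mol for the barrier in electronic energy above the minimum at the reactant end of the path at B3LYP-D3(BJ)/def2-SVP in the gas phase lies 3.6 kcal/mol under the calculated value.

Where on the path does this top lie? The transition state lies at 36% of the stretch of the path in which the bonds change. On the matter of position, the blind forecast that the transition state would be late does not hold: judged by how far the bond changes have come, the transition state is early.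

How do the bonds compare at the top? In the computed bond orders, at the transition state, C7-C6 is further along than C7-H6, and C7-C6 is further along than C6-H6 at the transition state.

What of the sequence along the whole path? The midpoints of the three bond changes can be set side by side: C7-C6 reaches half of its change at 45% of the stretch of the path in which the bonds change, C6-H6 reaches half of its change at 50% of that stretch, and C7-H6 reaches half of its change at 51% of that stretch. Concerning the sequence, the blind forecast that C7-C6 would change before C7-H6 along the path has the numbers leaning in its favour: they put C7-C6 ahead, though not by enough on every measure for a firm call.

What remains beyond the top? The place of H6 between its two carbons is again the thing to watch, along with the distance of the departing carbon from the ring: at 75% of the stretch of the path in which the bonds change the electronic energy at B3LYP-D3(BJ)/def2-SVP in the gas phase is 22.9 kcal/mol above the minimum at the reactant end of the path, with C7-H6 at 1.09 Å (bond order 0.82), C6-H6 at 1.63 Å (0.12), C7-C6 at 2.45 Å (0.12).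

Is there any halt between the two ends? The blind forecast that the path would run in one stage holds: the path runs in one stage.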